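`Br/[CH:1]=[CH:8]/[CH:9]=[CH2:3].O=C/[CH:4]=[CH:2]/Cl`

Six carbon atoms, C1, C8, C9, C3, C2 and C4, make up the ring of reacting atoms at the saddle point, which has the endo shape with an s-cis diene. The diene `Br/[CH:1]=[CH:8]/[CH:9]=[CH2:3]` carries bromine on C1 and ends in the methylene carbon C3. Its partner `O=C/[CH:4]=[CH:2]/Cl` carries chlorine on C2 and the aldehyde group on C4. In the product `O=C[C@@H:4]1[C@H:1](Br)[CH:8]=[CH:9][CH2:3][C@H:2]1Cl` two bonds are new: C3-C2 forms and C1-C4 forms. Within the diene, C3-C9 drops to a single bond and C8-C1 drops to a single bond, while C9-C8 rises to a double bond. In the other partner, C2-C4 drops to a single bond. The product is a cyclohexene in which C1, C4 and C2 are stereocentres bearing bromine, the aldehyde group and chlorine.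

The saddle point and the minima on both sides were optimised at B3LYP-D3(BJ)/def2-SVP in the gas phase; every other level enters as a single point on those structures. How high is the barrier at the level of the optimisation? What does each of the other levels give for it, and for the reaction energy? A convention comes before any energy: what follows is electronic energy at B3LYP-D3(BJ)/def2-SVP in the gas phase wherever nothing else is named, with each barrier counted from the separated molecules.

The optimisation level yields a barrier of 10.0 kcal/mol in electronic energy above the separated molecules at B3LYP-D3(BJ)/def2-SVP in the gas phase. The same method stripped of its correction term gives a barrier of 21.4 kcal/mol in electronic energy above the separated molecules at B3LYP/def2-SVP//B3LYP-D3(BJ)/def2-SVP in the gas phase. With the other basis set the result is a barrier of 10.1 kcal/mol in electronic energy above the separated molecules at B3LYP-D3(BJ)/6-31G(d)//B3LYP-D3(BJ)/def2-SVP in the gas phase. Next stands a barrier of 8.2 kcal/mol in electronic energy above the separated molecules at PBE0-D3(BJ)/def2-SVP//B3LYP-D3(BJ)/def2-SVP in the gas phase. Then comes a barrier of 14.5 kcal/mol in electronic energy above the separated molecules at ωB97X-D/def2-SVP//B3LYP-D3(BJ)/def2-SVP in the gas phase. The remaining level returns a barrier of 16.5 kcal/mol in electronic energy above the separated molecules at M06-2X/def2-TZVP//B3LYP-D3(BJ)/def2-SVP in the gas phase.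

The reaction energies are taken in the same sequence of levels. Ring formation comes with a reaction energy of -46.2 kcal/mol in electronic energy between the separate, relaxed molecules of the two sides at B3LYP-D3(BJ)/def2-SVP in the gas phase. The second entry is a reaction energy of -35.7 kcal/mol in electronic energy between the separate, relaxed molecules of the two sides at B3LYP/def2-SVP//B3LYP-D3(BJ)/def2-SVP in the gas phase. The third is a reaction energy of -46.4 kcal/mol in electronic energy between the separate, relaxed molecules of the two sides at B3LYP-D3(BJ)/6-31G(d)//B3LYP-D3(BJ)/def2-SVP in the gas phase. The fourth is a reaction energy of -55.1 kcal/mol in electronic energy between the separate, relaxed molecules of the two sides at PBE0-D3(BJ)/def2-SVP//B3LYP-D3(BJ)/def2-SVP in the gas phase. The fifth is a reaction energy of -52.1 kcal/mol in electronic energy between the separate, relaxed molecules of the two sides at ωB97X-D/def2-SVP//B3LYP-D3(BJ)/def2-SVP in the gas phase. The sixth is a reaction energy of -44.9 kcal/mol in electronic energy between the separate, relaxed molecules of the two sides at M06-2X/def2-TZVP//B3LYP-D3(BJ)/def2-SVP in the gas phase.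

How far does each single-point barrier stand from that of the optimisation level? In electronic energy in the gas phase, the change from B3LYP-D3(BJ)/def2-SVP to B3LYP/def2-SVP//B3LYP-D3(BJ)/def2-SVP raises the barrier, counted from the separated molecules, by 11.5 kcal/mol. In electronic energy in the gas phase, the change from B3LYP-D3(BJ)/def2-SVP to B3LYP-D3(BJ)/6-31G(d)//B3LYP-D3(BJ)/def2-SVP moves the barrier, counted from the separated molecules, by 0.1 kcal/mol, which counts as about the same. In electronic energy in the gas phase, the change from B3LYP-D3(BJ)/def2-SVP to PBE0-D3(BJ)/def2-SVP//B3LYP-D3(BJ)/def2-SVP lowers the barrier, counted from the separated molecules, by 1.7 kcal/mol. In electronic energy in the gas phase, the change from B3LYP-D3(BJ)/def2-SVP to ωB97X-D/def2-SVP//B3LYP-D3(BJ)/def2-SVP raises the barrier, counted from the separated molecules, by 4.5 kcal/mol. In electronic energy in the gas phase, the change from B3LYP-D3(BJ)/def2-SVP to M06-2X/def2-TZVP//B3LYP-D3(BJ)/def2-SVP raises the barrier, counted from the separated molecules, by 6.5 kcal/mol.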